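Let us start with what stands on the board: `Clc1ccc(/[CH:6]=[S+:4]/[O-:8])cc1.C[C:1]#[C:5]CO>>C[C:1]1=[C:5](CO)[O:8][S:4][C@@H:6]1c1ccc(Cl)cc1`. On the left, C6 carries one hydrogen and the para-chlorophenyl ring, and it is double-bonded to S4. S4 bears the positive charge and O8 the negative one. In the partner, C1 carries a methyl group and C5 a hydroxymethyl group, and those two carbons share a triple bond. The step drawn here, read from left to right, is a 1,3-dipolar cycloaddition of a sulfine (a thiocarbonyl oxide) to an alkyne. We can read the bookkeeping straight off the drawing. C6-C1 forms and O8-C5 forms. C6-S4 drops to a single bond, and C1-C5 is drawn as a double bond on the right. The product is a ring of five atoms: C1, C5, O8, S4 and C6.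

What can we say about the height of this step from the structures alone? The forecaster reasoned that C6 would give up its conjugation with the aryl ring, and that bending the linear alkyne would cost energy. Sulfines were expected to be only moderately reactive dipoles, and alkynes should be stiff, less willing partners than alkenes. The forecaster reasoned that turning an alkyne pi bond and the weak pi system of the sulfine into two new bonds would release energy. It thought the sulfur-oxygen single bond in the ring would trim that gain, and that the lost aryl conjugation would trim it too.

Now we fix our convention on the board: what follows is electronic energy at ωB97M-V/def2-TZVP on geometries from B3LYP-D3(BJ)/def2-SVP in the gas phase wherever nothing else is named, with each barrier counted from the separated molecules. What does it cost to reach the saddle point? The calculation gives a barrier of 15.4 kcal/mol in electronic energy above the separated molecules at ωB97M-V/def2-TZVP//B3LYP-D3(BJ)/def2-SVP in the gas phase. The blind forecast of 21.0 kcal/mol for the barrier in electronic energy above the separated molecules at ωB97M-V/def2-TZVP//B3LYP-D3(BJ)/def2-SVP in the gas phase lies 5.6 kcal/mol over the calculated value.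

How far does that number move across the levels we have? On the geometries optimised at B3LYP-D3(BJ)/def2-SVP, the saddle point's and those of the minima on both sides, the barrier in electronic energy above the separated molecules in the gas phase comes to 4.0 kcal/mol at B3LYP-D3(BJ)/def2-SVP, 7.6 kcal/mol at M06-2X/6-31G(d), 12.4 kcal/mol at PBE0-D3(BJ)/def2-TZVP, 18.3 kcal/mol at ωB97X-D/def2-TZVP and 15.4 kcal/mol at ωB97M-V/def2-TZVP. Let us line each one up against the level that made the geometries. Set against B3LYP-D3(BJ)/def2-SVP, M06-2X/6-31G(d)//B3LYP-D3(BJ)/def2-SVP raises the barrier, counted from the separated molecules, by 3.6 kcal/mol, both in electronic energy in the gas phase. Next, set against B3LYP-D3(BJ)/def2-SVP, PBE0-D3(BJ)/def2-TZVP//B3LYP-D3(BJ)/def2-SVP raises the barrier, counted from the separated molecules, by 8.4 kcal/mol, both in electronic energy in the gas phase. Likewise, set against B3LYP-D3(BJ)/def2-SVP, ωB97X-D/def2-TZVP//B3LYP-D3(BJ)/def2-SVP raises the barrier, counted from the separated molecules, by 14.3 kcal/mol, both in electronic energy in the gas phase.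

Where does the step lead? We land on a reaction energy of -43.8 kcal/mol in electronic energy between the minima at the two ends of the path at ωB97M-V/def2-TZVP//B3LYP-D3(BJ)/def2-SVP in the gas phase. We also have a reaction energy of -52.8 kcal/mol in electronic energy between the separate, relaxed molecules of the two sides at ωB97M-V/def2-TZVP//B3LYP-D3(BJ)/def2-SVP in the gas phase. Alongside it stands a reaction energy of -47.8 kcal/mol in electronic energy between the minima at the two ends of the path at B3LYP-D3(BJ)/def2-SVP in the gas phase. For the whole step, the blind forecast of -28.0 kcal/mol for the reaction energy in electronic energy between the separate, relaxed molecules of the two sides at ωB97M-V/def2-TZVP//B3LYP-D3(BJ)/def2-SVP in the gas phase lies 24.8 kcal/mol over the calculated value.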